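`C[c:7]1[n:8][n:3][n:9](-c2ccc(-c3cccc(Cl)c3)cc2)[n:1]1`

The bonds to watch, C7-N8, N9-N3, C7-N1 and N3-N8, all lie in the ring on the left of `C[c:7]1[n:8][n:3][n:9](-c2ccc(-c3cccc(Cl)c3)cc2)[n:1]1>>C[C:7]#[N+:1][N-:9]c1ccc(-c2cccc(Cl)c2)cc1.[N:8]#[N:3]`. The step drawn here, read from left to right, is a loss of dinitrogen from a 2,5-disubstituted tetrazole to a nitrile imine. The starting material, `C[c:7]1[n:8][n:3][n:9](-c2ccc(-c3cccc(Cl)c3)cc2)[n:1]1`, is a single molecule drawn without formal charges, and it holds a five-membered ring of one carbon and four nitrogens. Walking round that ring from the carbon gives C7, N8, N3, N9, N1, and back to C7. C7 carries a methyl group. N9 carries the aryl group: a benzene ring joined to N9, with a second benzene ring at its para position, and on that second ring a chlorine atom meta to the link between the two rings. N8, N3 and N1 carry no substituent. N1 is the ring atom that stands between the two substituted atoms, C7 and N9. Two bonds break, C7-N8 and N9-N3. Cutting them opens the ring and splits it into two parts: N8 and N3 on one side, and C7, N1 and N9 on the other. N1 stays bonded to N9. The N8 and N3 pair leaves as dinitrogen, `[N:8]#[N:3]`, drawn with a triple bond between N3 and N8. The other part is the open chain `C[C:7]#[N+:1][N-:9]c1ccc(-c2cccc(Cl)c2)cc1`. In it, C7 has a triple bond to N1 and still bears the methyl group, N1 has a formal positive charge, and N9 has a formal negative charge and still bears the aryl group. Both barriers are electronic energies in the gas phase, counted from the minimum at the reactant end of the path, on geometries from B3LYP-D3(BJ)/def2-SVP. This step's barrier is 38.7 kcal/mol at B3LYP-D3(BJ)/def2-SVP and 35.4 kcal/mol at B3LYP-D3(BJ)/def2-TZVP: it moves by -3.3 kcal/mol. Of its class 55 steps are computed alike: for them that move has a median of -3.4 kcal/mol, and eight of ten lie between -3.7 kcal/mol and -3.3 kcal/mol: this step lies at the upper edge of that span. The barrier at B3LYP-D3(BJ)/def2-SVP with the class's median added came within 0.3 kcal/mol of the barrier at B3LYP-D3(BJ)/def2-TZVP in eight of ten or more of these steps: allow for as much on a next step of the class. For this step too the sum came within the allowance: 35.3 kcal/mol, 0.1 kcal/mol from its barrier at B3LYP-D3(BJ)/def2-TZVP; without the median added the miss is 3.3 kcal/mol; this step is itself among the 55 steps counted.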